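In `c1n[cH:8][c:9]([CH3:4])[o:2]1` the methyl carbon C4 sits on the ring carbon C9, which is bonded to the ring oxygen O2 on one side and to C8 on the other. C8 carries a hydrogen and is joined to the ring nitrogen. In the product `C1=N[C@@H:8]([CH3:4])[C-:9]=[O+:2]1` the methyl group stands on C8, which has become a stereocentre with four single bonds, while C9 is left with two neighbours and a formal negative charge beside a formally positive O2. The step is therefore a shift of the methyl group between adjacent ring carbons: C4-C9 breaks and C4-C8 forms. As drawn, C9-C8 drops to a single bond and C9-O2 rises to a double bond. At the saddle point the reacting atoms C4, C8 and C9 form a ring of three atoms.

How high is the barrier for moving a carbon group across this bond, how much energy separates the charged product from the neutral reactant, and how much do both numbers move when the level changes? A convention comes before any energy: unless something else is named, an energy here is an electronic energy at B3LYP-D3(BJ)/def2-SVP in the gas phase, and a barrier is counted from the minimum at the reactant end of the path. The saddle point and the minima on both sides were optimised at that level, and every other level is a single point on those structures. For the methyl shift the calculation gives a barrier in electronic energy above the minimum at the reactant end of the path at B3LYP-D3(BJ)/def2-SVP in the gas phase that comes to 85.8 kcal/mol. For the product side it gives a reaction energy of 62.1 kcal/mol in electronic energy between the minima at the two ends of the path at B3LYP-D3(BJ)/def2-SVP in the gas phase.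

What does the same method give once its dispersion term is left out? The calculation then yields a barrier in electronic energy above the minimum at the reactant end of the path at B3LYP/def2-SVP//B3LYP-D3(BJ)/def2-SVP in the gas phase that comes to 86.5 kcal/mol, accompanied by a reaction energy of 62.7 kcal/mol in electronic energy between the minima at the two ends of the path at B3LYP/def2-SVP//B3LYP-D3(BJ)/def2-SVP in the gas phase. As for the shift, at B3LYP-D3(BJ)/def2-SVP, in electronic energy, the D3(BJ) dispersion term moves the barrier, counted from the minimum at the reactant end of the path, by 0.7 kcal/mol, which counts as about the same.

The remaining level differs in both method and basis set. Here the calculation gives a barrier in electronic energy above the minimum at the reactant end of the path at ωB97M-V/def2-TZVP//B3LYP-D3(BJ)/def2-SVP in the gas phase that comes to 79.5 kcal/mol. The accompanying value for the two ends is a reaction energy of 57.4 kcal/mol in electronic energy between the minima at the two ends of the path at ωB97M-V/def2-TZVP//B3LYP-D3(BJ)/def2-SVP in the gas phase. For the barrier, set against B3LYP-D3(BJ)/def2-SVP, ωB97M-V/def2-TZVP//B3LYP-D3(BJ)/def2-SVP lowers the barrier, counted from the minimum at the reactant end of the path, by 6.3 kcal/mol, both in electronic energy in the gas phase.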